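The diene `[CH2:5]=[CH:8][C:6](=[CH2:3])C(F)(F)F` carries a trifluoromethyl group on its inner carbon C6, which is joined to the methylene end C3 and to C8, and C8 is joined to the other methylene end C5. In the partner `[CH2:7]=[CH:9]C(=O)OC` the ester group stands on C9, next to the methylene carbon C7. The bonds C5-C9 and C3-C7 form, and a cyclohexene ring results: `COC(=O)[C@@H]1CC=C(C(F)(F)F)CC1`. The reacting atoms make a ring of six at the transition state, which is endo and has the ester carbonyl group s-cis to the C7-C9 double bond.

How high is the climb, judged from the drawings alone? The forecaster reasoned that the ester group makes the alkene poor in electrons, the normal polarity for a cycloaddition. It reasoned that the trifluoromethyl group also pulls density out of the diene, so the barrier should lie somewhat above that of a plain butadiene with an acrylate.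

How much energy is set free? The forecaster argued that two pi bonds becoming two sigma bonds should release a great deal. It thought that the loss of conjugation in both partners would offset a part of this.

An energy needs a convention: the level is ωB97M-V/def2-TZVP//B3LYP-D3(BJ)/def2-SVP in the gas phase and the energies are given in electronic energy, unless something else is named; a barrier is counted from the separated molecules. For the saddle point the calculation finds a barrier of 15.5 kcal/mol in electronic energy above the separated molecules at ωB97M-V/def2-TZVP//B3LYP-D3(BJ)/def2-SVP in the gas phase. The blind forecast of 22.0 kcal/mol for the barrier in electronic energy above the separated molecules at ωB97M-V/def2-TZVP//B3LYP-D3(BJ)/def2-SVP in the gas phase lies 6.5 kcal/mol over the calculated value.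

Across the whole step the result is a -50.1 kcal/mol reaction energy in electronic energy between the separate, relaxed molecules of the two sides at ωB97M-V/def2-TZVP//B3LYP-D3(BJ)/def2-SVP in the gas phase. On this quantity, the blind forecast of -40.0 kcal/mol for the reaction energy in electronic energy between the separate, relaxed molecules of the two sides at ωB97M-V/def2-TZVP//B3LYP-D3(BJ)/def2-SVP in the gas phase lies 10.1 kcal/mol over the calculated value.

What does the same saddle point cost in other kinds of energy? With vibrations at rest included, going from electronic energy to electronic energy with zero-point energy at B3LYP-D3(BJ)/def2-SVP in the gas phase raises the barrier, counted from the separated molecules, by 1.6 kcal/mol. One kind further, going from electronic energy to enthalpy at B3LYP-D3(BJ)/def2-SVP in the gas phase moves the barrier, counted from the separated molecules, by 0.9 kcal/mol, which counts as about the same.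

The free energy of activation is the difference in free energy between the transition state and the chosen starting point. For this saddle point it comes out as a barrier of 29.9 kcal/mol in free energy (harmonic, 1 atm) above the separated molecules at ωB97M-V/def2-TZVP//B3LYP-D3(BJ)/def2-SVP in the gas phase. Changing the treatment of the low modes and the standard state leaves a barrier of 29.1 kcal/mol in free energy (low modes after Grimme, 1 M) above the separated molecules at ωB97M-V/def2-TZVP//B3LYP-D3(BJ)/def2-SVP in the gas phase.

From where else can the count start? The two partners form a complex on their way to the saddle point, and from it the optimised structures yield a barrier of 17.6 kcal/mol in electronic energy above the complex of the two partners at ωB97M-V/def2-TZVP//B3LYP-D3(BJ)/def2-SVP in the gas phase.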